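What happens to the bonds in `COC(OC)c1ccc([C:8]2=[CH:3][C:4](=[O:9])[C:6](=[O:5])[O:2]2)cc1>>COC(OC)c1ccc([C:8]([CH:3]=[C:4]=[O:9])=[O:2])cc1.[C-:6]#[O+:5]`, and what barrier does the step have?

The step drawn here, read from left to right, is a loss of carbon monoxide from a furan-2,3-dione to an alpha-oxoketene.

Two bonds have to be broken, O2-C6 and C6-C4, and both end at C6. Nothing new has to be made between atoms that start apart: the remaining changes are changes of bond order between neighbours. To place these atoms, look at the reactant. It holds a five-membered ring of O2, C8, C3, C4 and C6. O2 is the ring oxygen, bonded to C6 and to C8. C6 is a ring carbonyl carbon bearing O5. C4 is the neighbouring carbonyl carbon, bearing O9 and bonded to C3. C3 bears the one hydrogen of this ring and is joined by a double bond to C8. C8 carries the substituent, a benzene ring with a dimethoxymethyl group para to C8. That group and the benzene ring stand apart from the bonds that change.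

With both bonds gone, the five-membered ring is open and C6 leaves with O5 as carbon monoxide: C6-O5 rises from a double to a triple bond as drawn. In the other product, O2 is bonded to C8 alone. O2-C8 rises to a double bond, and C8 is now a ketone carbon bearing the benzene ring. C3-C8 drops to a single bond. C4-C3 rises to a double bond, and C4 is now the ketene carbon, with C4-O9 drawn double on both sides of the arrow.

Both barriers are electronic energies in the gas phase, counted from the reactant at its lowest located minimum, on geometries from B3LYP-D3(BJ)/def2-SVP. At B3LYP/def2-SVP this step's barrier is 29.0 kcal/mol, at B3LYP-D3(BJ)/def2-SVP 28.7 kcal/mol: a move by -0.3 kcal/mol. Eight of ten of the 219 steps of its class computed alike show a move between -1.0 kcal/mol and -0.2 kcal/mol, with a median of -0.5 kcal/mol: this step lies inside that span. Between B3LYP/def2-SVP and B3LYP-D3(BJ)/def2-SVP the class's median move is small, -0.5 kcal/mol: on a next step of this class computed alike it is the allowance that counts: 0.5 kcal/mol around the barrier at B3LYP/def2-SVP with the median added, as in eight of ten or more of these steps. For this step too the sum came within the allowance: 28.5 kcal/mol, 0.2 kcal/mol from its barrier at B3LYP-D3(BJ)/def2-SVP.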